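`c1ccc([N+:5](=[CH2:1])[O-:8])cc1.CC[C:3]#[CH:7]>>CC[C:3]1=[CH:7][O:8][N:5](c2ccccc2)[CH2:1]1`

`c1ccc([N+:5](=[CH2:1])[O-:8])cc1.CS[C:3]#[CH:7]>>CS[C:3]1=[CH:7][O:8][N:5](c2ccccc2)[CH2:1]1`

Each of the two reactions drawn here, read from left to right, is a 1,3-dipolar cycloaddition of a nitrone to an alkyne.

Same in both: the nitrone. N5 carries a phenyl ring and a formal positive charge, it is double-bonded to the methylene carbon C1, and it is single-bonded to O8, which carries the formal negative charge. The three atoms C1, N5 and O8 are the reacting end of this molecule. Each partner is a terminal alkyne, with C3 triple-bonded to C7 and one hydrogen on C7, in the ethyl member and the methylthio member alike.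

Two bonds form, the same pair in both reactions: C1-C3 and O8-C7. Nothing is drawn as breaking. C1-N5 drops to a single bond, and C3-C7, triple in the alkyne, is a double bond in the product. The drawn product carries no formal charges.

The one change is the group on C3: an ethyl group, bound through carbon, in the ethyl member, and a methylthio group, bound through sulfur, in the methylthio member. It sits directly on a reacting atom, the one that gains the new bond to C1.

Each product is a ring of five atoms, running C1, C3, C7, O8, N5, with the phenyl ring still on N5 and the changed group still on C3.

Both media use one set of geometries, optimised in the gas phase; all barriers here are electronic energies from one level, B3LYP-D3(BJ)/def2-SVP; for either member a barrier is the height above the separated molecules; at 1.0 kcal/mol or less a gap counts as too close to call.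

The ethyl member's barrier stands at 6.9 kcal/mol and the methylthio member's at 3.1 kcal/mol in the gas phase: the two lie 3.8 kcal/mol apart, and the methylthio member has the lower barrier.

The barriers in a conductor-like polarizable continuum model of acetonitrile are 9.6 kcal/mol for the ethyl member and 6.1 kcal/mol for the methylthio member; the gap is 3.5 kcal/mol, and the lower barrier is the methylthio member's.

The barriers move by +2.7 kcal/mol for the ethyl member and by +3.0 kcal/mol for the methylthio member between the gas phase and the conductor-like model of acetonitrile; the gap, the methylthio member's barrier less the ethyl member's, goes from -3.8 kcal/mol to -3.5 kcal/mol: a move of 0.3 kcal/mol.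

Over 266 counted pairs, made of 274 reactions of this class, the median size of a barrier's move is 4.0 kcal/mol, that of a gap's move 0.4 kcal/mol; 0.8 kcal/mol or less is the move of eight gaps in ten; counted over the 183 pairs whose gap is called in the gas phase: the same order in the conductor-like model of acetonitrile in 162, the other order in 1, too close to call in 20; this pair is one of those counted.

Should a further pair of this class come up, the gap in the conductor-like model of acetonitrile is usually found within 0.8 kcal/mol of the gap in the gas phase; a single barrier is another matter: its median move, 4.0 kcal/mol, is at least twice the gap's, 0.4 kcal/mol; none of these numbers says how accurate the continuum model is.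

Worked on this pair: a move of 0.3 kcal/mol, within the allowance of 0.8 kcal/mol; the pair's order holds: the methylthio member has the lower barrier in the gas phase and in the conductor-like model of acetonitrile.

How often such an estimate holds was counted on some computed cases of the class; for further cases it may hold less often.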